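`CN(C)C(=O)[CH:7]=[N+:3]=[N-:1].FC(F)(F)OC[C:6]#[CH:9]`

The ring of atoms in which the bonds change has five members at the saddle point, C7, N3, N1, C9 and C6, and the step that contains it is `CN(C)C(=O)[CH:7]=[N+:3]=[N-:1].FC(F)(F)OC[C:6]#[CH:9]>>CN(C)C(=O)[C@H:7]1[N:3]=[N:1][CH:9]=[C:6]1COC(F)(F)F`. As drawn, from left to right, this step is a 1,3-dipolar cycloaddition of a diazo compound to an alkyne. On the left, C7 of the diazo compound carries a hydrogen and the dimethylamide group and is doubly bonded to N3. In the alkyne, C9 carries a hydrogen, and C6 carries the methylene group that leads through oxygen to the trifluoromethyl group. Two bonds form, C7-C6 and N1-C9. C7-N3 drops to a single bond. C6-C9, triple on the left, stands as a double bond in the product, a ring of five atoms in which C7 keeps its hydrogen and the dimethylamide group. The saddle point is s-trans: the oxygen of the carbonyl group on C7 lies on the side of its bond to C7 away from the double bond C7-N3. This saddle point and the minima on both sides were optimised at B3LYP-D3(BJ)/def2-SVP, and every other level here is a single point on those geometries. How high does the saddle point stand above the two molecules? How much energy lies between the two sides? And how far does each number differ from level to level?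

Unless the sentence names something else, read every energy as electronic energy at B3LYP-D3(BJ)/def2-SVP in the gas phase and every barrier as measured from the separated molecules. For the optimised structures the calculation gives a barrier that comes to 11.1 kcal/mol above the separated molecules, in electronic energy at B3LYP-D3(BJ)/def2-SVP in the gas phase. Between the two sides lies a -53.9 kcal/mol reaction energy between the separate, relaxed molecules of the two sides, in electronic energy at B3LYP-D3(BJ)/def2-SVP in the gas phase. Each shift below is counted against this barrier.

The basis set changes next, in the single point at B3LYP-D3(BJ)/def2-TZVP. That single point yields a barrier that comes to 16.4 kcal/mol above the separated molecules, in electronic energy at B3LYP-D3(BJ)/def2-TZVP//B3LYP-D3(BJ)/def2-SVP in the gas phase. For the two sides it yields a -47.2 kcal/mol reaction energy between the separate, relaxed molecules of the two sides, in electronic energy at B3LYP-D3(BJ)/def2-TZVP//B3LYP-D3(BJ)/def2-SVP in the gas phase. With B3LYP-D3(BJ)/def2-SVP as the reference, B3LYP-D3(BJ)/def2-TZVP//B3LYP-D3(BJ)/def2-SVP gives a barrier, counted from the separated molecules, that is 5.3 kcal/mol higher, in electronic energy in the gas phase.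

Another functional comes in with PBE0-D3(BJ)/def2-SVP, on the basis set of the geometry's own level. The saddle point now stands at a barrier that comes to 11.4 kcal/mol above the separated molecules, in electronic energy at PBE0-D3(BJ)/def2-SVP//B3LYP-D3(BJ)/def2-SVP in the gas phase. The two sides are separated by a -62.3 kcal/mol reaction energy between the separate, relaxed molecules of the two sides, in electronic energy at PBE0-D3(BJ)/def2-SVP//B3LYP-D3(BJ)/def2-SVP in the gas phase. With B3LYP-D3(BJ)/def2-SVP as the reference, PBE0-D3(BJ)/def2-SVP//B3LYP-D3(BJ)/def2-SVP moves the barrier, counted from the separated molecules, by no more than 0.3 kcal/mol, in electronic energy in the gas phase: the two values count as about the same.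

Two single points remain, which share a functional and differ in basis set. The calculation assigns the saddle point a barrier that comes to 14.7 kcal/mol above the separated molecules, in electronic energy at M06-2X/6-31G(d)//B3LYP-D3(BJ)/def2-SVP in the gas phase. The two sides then stand apart by a -57.8 kcal/mol reaction energy between the separate, relaxed molecules of the two sides, in electronic energy at M06-2X/6-31G(d)//B3LYP-D3(BJ)/def2-SVP in the gas phase. With B3LYP-D3(BJ)/def2-SVP as the reference, M06-2X/6-31G(d)//B3LYP-D3(BJ)/def2-SVP gives a barrier, counted from the separated molecules, that is 3.6 kcal/mol higher, in electronic energy in the gas phase. With the remaining basis set, the saddle point has a barrier that comes to 20.1 kcal/mol above the separated molecules, in electronic energy at M06-2X/def2-TZVP//B3LYP-D3(BJ)/def2-SVP in the gas phase. Between the two sides there is a -49.2 kcal/mol reaction energy between the separate, relaxed molecules of the two sides, in electronic energy at M06-2X/def2-TZVP//B3LYP-D3(BJ)/def2-SVP in the gas phase. With B3LYP-D3(BJ)/def2-SVP as the reference, M06-2X/def2-TZVP//B3LYP-D3(BJ)/def2-SVP gives a barrier, counted from the separated molecules, that is 9.0 kcal/mol higher, in electronic energy in the gas phase.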